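Look at `C[C:9](=[CH2:8])[CH2:1][O:10][c:5]1[cH:4][cH:6][cH:11][cH:13][cH:2]1` as it is drawn, and you can read off everything you need to begin. O10 links the ring carbon C5 to the methylene carbon C1. C1 is joined to C9, which carries a methyl group and a double bond to the terminal methylene carbon C8. Next to C5 in the ring sits C4, which carries one hydrogen. Now compare the product, `C[C:9]([CH2:8][C@@H:4]1[C:5](=[O:10])[CH:2]=[CH:13][CH:11]=[CH:6]1)=[CH2:1]`. Which bonds must change? C4-C8 forms and O10-C1 breaks. C5-O10 rises to a double bond, C1-C9 rises to a double bond, and C9-C8 drops to a single bond. Count the reacting atoms: C8, C9, C1, O10, C5 and C4 make a ring of six atoms, and the calculated transition state has the chair shape.

What would you expect with nothing but these drawings? The forecaster reasoned that the benzene ring gives up its special stabilisation on the way, and it thought that the developing carbonyl group repays this only in part. It expected the methyl group on C9 to add nothing to the barrier. The forecaster pictured the breaking of the carbon-oxygen bond as leaving two stabilised fragments, so it expected that bond to change before the new carbon-carbon bond. The forecaster judged the dienone to lie above the ether in energy, and its guess for the transition state was central. It expected a single event through one transition state, with no intermediate.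

Now walk along the path with me. Two conventions come before anything else: the level is B3LYP-D3(BJ)/def2-SVP in the gas phase and the energies are given in electronic energy, unless something else is named; a barrier is counted from the minimum at the reactant end of the path, and the bond orders are of Wiberg's kind, in the IAO basis.

Where do the two key bonds stand at the opening quarter of the stretch? Keep your eye on the ether linkage and on the gap between the ring and the methylene end: 25% into the stretch of the path in which the bonds change, the electronic energy at B3LYP-D3(BJ)/def2-SVP in the gas phase stands at 27.2 kcal/mol above the minimum at the reactant end of the path; C4-C8 is 2.46 Å long (bond order 0.11), O10-C1 is 1.79 Å long (0.66).

Where does the top come? The calculation finds that the transition state comes at 54% of the stretch of the path in which the bonds change. On its position: the blind forecast that the transition state would be central holds: judged by how far the bond changes have come, the transition state is central.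

How high is that top? The calculation gives a barrier of 35.8 kcal/mol in electronic energy above the minimum at the reactant end of the path at B3LYP-D3(BJ)/def2-SVP in the gas phase. On the same geometries, the second level gives a barrier of 41.5 kcal/mol in electronic energy above the minimum at the reactant end of the path at ωB97M-V/def2-TZVP//B3LYP-D3(BJ)/def2-SVP in the gas phase. As for the estimate, the blind forecast of 33.0 kcal/mol for the barrier in electronic energy above the minimum at the reactant end of the path at B3LYP-D3(BJ)/def2-SVP in the gas phase came out 2.8 kcal/mol too low.

Past the top, look again at the same two bonds, now on the product side: 74% into the stretch of the path in which the bonds change, the electronic energy at B3LYP-D3(BJ)/def2-SVP in the gas phase stands at 31.9 kcal/mol above the minimum at the reactant end of the path; C4-C8 is 1.95 Å long (bond order 0.64), O10-C1 is 2.32 Å long (0.12).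

Do the two bonds change one after the other? The calculation finds that O10-C1 is half changed at 39% of the stretch of the path in which the bonds change, while C4-C8 is half changed at 61% of that stretch. On the sequence: the blind forecast that O10-C1 would change before C4-C8 along the path holds: along the path O10-C1 changes before C4-C8.

And is there any pause along the way? On the shape of the path: the forecast that the path would run in one stage holds: the path runs in one stage.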